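On seeing the two structures, the forecaster thought of a ring-forming addition in which two new carbon-carbon bonds close in the same step. Before any of that reasoning is retold, the names need fixing: partner A is `Cl[c:3]1[cH:6][cH:4][cH:1]o1`, which bears C1, C3, C4 and C6, and partner B is `O=C1[CH:7]=[CH:2]C(=O)C(F)=C1`, which bears C2 and C7. As drawn, the chlorine sits on C3, the ring oxygen joins C3 and C1, and C2 and C7 make up the double bond of the other ring that carries only hydrogens. In the product C3-C7 forms and C1-C2 forms, while C6-C4 rises to a double bond and C2-C7, C3-C6 and C1-C4 drop to single bonds.

What did the forecaster make of the barrier? The forecaster reasoned that the two carbonyl groups and the fluorine pull electron density out of the ring bearing C2 and C7, so that the two molecules should suit each other. It reasoned that giving up the stabilisation of the five-membered ring would add to the cost, and it expected a middling barrier from the two effects combined.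

What of the two new bonds? The forecaster argued that the chlorine donates into its ring and should leave C1 the more nucleophilic end. It expected the chlorine's size at C3 to work in the same direction, so that C1-C2 would be the shorter contact at the saddle point and C3-C7 the clearly longer one.

And the place of the saddle point along the way? The forecaster judged that a middling barrier and a middling release of energy should put it in the central region.

Now the calculation, beginning with geometry. What has to be known is the length of the contact at the chlorine-bearing carbon, and the optimised saddle point, where the reacting atoms form a ring of six in the exo arrangement, has C3-C7 at 2.17 Å at the transition state. The forecast of 2.60 Å for C3-C7 is 0.43 Å longer than the calculated value. The other contact needs the same check, and the same structure shows C1-C2 at 2.03 Å. For this bond, the forecast of 2.15 Å for C1-C2 is 0.12 Å longer than the calculated value and counts as a hit.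

How far have the bonds come by a count other than distance? A convention is needed to say so: charges are IAO charges and bond orders are Wiberg bond orders in the IAO basis, at B3LYP-D3(BJ)/def2-SVP. By that count, C3-C7 has covered 44% of the way to its product bond order at the transition state, and C1-C2 has covered 52% of the way to its product bond order. In the calculation on average the two forming bonds stand at 48% of their change in bond order. Regarding the place of the saddle point, the blind forecast that the transition state would be central holds: the saddle point is central.

How high is the climb? One more convention must be stated: what follows is electronic energy at PBE0-D3(BJ)/def2-TZVP on geometries from B3LYP-D3(BJ)/def2-SVP in the gas phase wherever nothing else is named, with each barrier counted from the separated molecules. The computed profile has a barrier in electronic energy above the separated molecules at PBE0-D3(BJ)/def2-TZVP//B3LYP-D3(BJ)/def2-SVP in the gas phase that comes to 11.8 kcal/mol. Against that number, the blind forecast of 16.5 kcal/mol for the barrier in electronic energy above the separated molecules at PBE0-D3(BJ)/def2-TZVP//B3LYP-D3(BJ)/def2-SVP in the gas phase lies 4.7 kcal/mol over the calculated value.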